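`Fc1ccc(-[n:1]2[n:5][cH:9][n:6][n:8]2)cc1`

How much does the group on N1 change the barrier of `Fc1ccc(-[n:1]2[n:5][cH:9][n:6][n:8]2)cc1>>Fc1ccc([N-:1][N+:5]#[CH:9])cc1.[N:6]#[N:8]`?

Reading the drawing: the five-membered ring runs N1, N5, C9, N6, N8, four nitrogens and one carbon. Two bonds break, C9-N6 and N1-N8. N6 and N8 leave as dinitrogen, joined by a triple bond. What stays behind is an open chain with N1 negative, N5 positive and C9 triply bonded to N5. In this member, N1 carries a 4-fluorophenyl group. The partner in the pair is `FC(F)[n:1]1[n:5][cH:9][n:6][n:8]1`, with a difluoromethyl group on N1 and an identical ring, and it reacts as `FC(F)[n:1]1[n:5][cH:9][n:6][n:8]1>>FC(F)[N-:1][N+:5]#[CH:9].[N:6]#[N:8]`.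

So the change sits directly on a reacting atom: N1 loses its bond to N8. C9-N6 has neither of its atoms on N1. Does the swap show up at N1-N8, right beside the group? Does it reach across the ring to C9-N6? And where does each member end up once dinitrogen has gone?

Energies come in here, and unless something else is named, an energy here is an electronic energy at ωB97M-V/def2-TZVP on geometries from B3LYP-D3(BJ)/def2-SVP in the gas phase and a barrier is counted from the reactant at its lowest located minimum. The size of the effect comes straight from the two barriers: going from the difluoromethyl member to the 4-fluorophenyl member raises the barrier in electronic energy above the reactant at its lowest located minimum at ωB97M-V/def2-TZVP//B3LYP-D3(BJ)/def2-SVP in the gas phase by 4.9 kcal/mol, from 43.4 kcal/mol to 48.3 kcal/mol.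

Now the two saddle points, one member at a time. The 4-fluorophenyl member has C9-N6 at 1.77 Å and N1-N8 at 2.29 Å at the transition state of the 4-fluorophenyl member. The difluoromethyl member has C9-N6 at 1.77 Å and N1-N8 at 2.25 Å at the transition state of the difluoromethyl member.

Start with N1-N8, the bond on the atom that holds the group: N1-N8 at the transition state of the 4-fluorophenyl member, 2.29 Å, is longer than that bond at the transition state of the difluoromethyl member, 2.25 Å.

Then C9-N6, and how far each bond has come on the way from ring to products. For this, the bond orders are of Wiberg's kind, in the IAO basis, at B3LYP-D3(BJ)/def2-SVP. Setting both members and both bonds next to each other, the two members are about the same in the C9-N6 distance, the share of its change in bond order that C9-N6 has made and the share of its change in bond order that N1-N8 has made, all at the transition state.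

Where do the saddle points fall along the path? In the calculation, the transition state is late in both members.

And the far end of the step, with the open chain and dinitrogen apart: the reaction energy in electronic energy between the separate, relaxed molecules of the two sides at ωB97M-V/def2-TZVP//B3LYP-D3(BJ)/def2-SVP in the gas phase for the difluoromethyl member, 16.3 kcal/mol, is lower than that for the 4-fluorophenyl member, 22.1 kcal/mol.

Last note for later, the energies from the geometry optimisation itself: the barrier in electronic energy above the reactant at its lowest located minimum at B3LYP-D3(BJ)/def2-SVP in the gas phase for the 4-fluorophenyl member, 40.4 kcal/mol, is higher than that for the difluoromethyl member, 37.8 kcal/mol.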